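`Cl/[CH:9]=[CH:1]/[CH:3]=[CH2:4].Fc1cc(F)cc(C[CH:8]=[O:5])c1`

How high is the barrier of this step, and how does that number depend on the level of theory?

The diene carries a chlorine on its terminal carbon C9, and its other end, C4, is an unsubstituted methylene end. In the aldehyde, the carbonyl carbon C8 is double-bonded to O5 and bears a methylene group, which links it to a benzene ring with two fluorine atoms. The reaction as drawn is `Cl/[CH:9]=[CH:1]/[CH:3]=[CH2:4].Fc1cc(F)cc(C[CH:8]=[O:5])c1>>Fc1cc(F)cc(C[C@H:8]2[C@@H:9](Cl)[CH:1]=[CH:3][CH2:4][O:5]2)c1`. As drawn, from left to right, this step is a hetero-Diels-Alder reaction of a diene with a heterodienophile. Two bonds form, C9-C8 and C4-O5. C1-C3 rises to a double bond, while C9-C1, C3-C4 and C8-O5 each drop to a single bond. The reacting atoms form a ring of six atoms at the transition state, which is endo.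

The forecaster reasoned that an aldehyde without a Lewis acid would be a poorly activated partner. It expected the chlorine to lower the barrier only modestly. For the energy of the whole step, the forecaster reasoned that two pi bonds would be traded for two single bonds. It thought that turning the carbonyl pi bond into a carbon-oxygen single bond would pay less than in the all-carbon case. The forecaster therefore expected the step to release energy on a reduced scale.

Now the calculation. For all that comes next, unless the sentence names something else, read every energy as electronic energy at ωB97M-V/def2-TZVP on geometries from B3LYP-D3(BJ)/def2-SVP in the gas phase and every barrier as measured from the separated molecules. The step has a 22.9 kcal/mol barrier in electronic energy above the separated molecules at ωB97M-V/def2-TZVP//B3LYP-D3(BJ)/def2-SVP in the gas phase. The blind forecast of 29.0 kcal/mol for the barrier in electronic energy above the separated molecules at ωB97M-V/def2-TZVP//B3LYP-D3(BJ)/def2-SVP in the gas phase came out 6.1 kcal/mol too high.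

Turning to the level of theory, with the saddle point and the minima on both sides kept as optimised at B3LYP-D3(BJ)/def2-SVP, the barrier in electronic energy above the separated molecules in the gas phase comes to 15.8 kcal/mol at B3LYP-D3(BJ)/def2-SVP, 23.1 kcal/mol at M06-2X/def2-TZVP, 19.9 kcal/mol at ωB97X-D/def2-SVP, 24.7 kcal/mol at ωB97X-D/def2-TZVP and 22.9 kcal/mol at ωB97M-V/def2-TZVP. Each level can be set against the one that supplied the geometries. Set against B3LYP-D3(BJ)/def2-SVP, ωB97X-D/def2-SVP//B3LYP-D3(BJ)/def2-SVP raises the barrier, counted from the separated molecules, by 4.1 kcal/mol; both barriers are in electronic energy in the gas phase. In the same way, set against B3LYP-D3(BJ)/def2-SVP, ωB97X-D/def2-TZVP//B3LYP-D3(BJ)/def2-SVP raises the barrier, counted from the separated molecules, by 8.9 kcal/mol; both barriers are in electronic energy in the gas phase. The third comparison completes the set: set against B3LYP-D3(BJ)/def2-SVP, M06-2X/def2-TZVP//B3LYP-D3(BJ)/def2-SVP raises the barrier, counted from the separated molecules, by 7.3 kcal/mol; both barriers are in electronic energy in the gas phase.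

What remains is where the step leads, the six-membered ring of the product. The path ends with a reaction energy that comes to -19.3 kcal/mol in electronic energy between the minima at the two ends of the path at ωB97M-V/def2-TZVP//B3LYP-D3(BJ)/def2-SVP in the gas phase. The calculation also shows a reaction energy that comes to -17.8 kcal/mol in electronic energy between the minima at the two ends of the path at B3LYP-D3(BJ)/def2-SVP in the gas phase. The step has a reaction energy that comes to -29.8 kcal/mol in electronic energy between the separate, relaxed molecules of the two sides at ωB97M-V/def2-TZVP//B3LYP-D3(BJ)/def2-SVP in the gas phase. The blind forecast of -17.0 kcal/mol for the reaction energy in electronic energy between the separate, relaxed molecules of the two sides at ωB97M-V/def2-TZVP//B3LYP-D3(BJ)/def2-SVP in the gas phase came out 12.8 kcal/mol too high.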